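Bonds to make and break in `C/[CH:5]=[S+:7]/[O-:4].CC(C)(C)C(=O)[CH:2]=[CH2:6]>>CC(C)(C)C(=O)[C@H:2]1[C@@H:5](C)[S:7][O:4][CH2:6]1`: C5-C2 and O4-C6 form, C5-S7 drops to a single bond, and C2-C6 drops to a single bond. As drawn, from left to right, this step is a 1,3-dipolar cycloaddition of a sulfine (a thiocarbonyl oxide) to an alkene.

Start with the sulfine, `C/[CH:5]=[S+:7]/[O-:4]`. Its carbon, C5, carries one hydrogen and a methyl group and is double-bonded to S7. S7 has a formal positive charge and holds O4, which has a formal negative charge, through a single bond. So the three-atom unit runs C5, S7, O4, with a carbon at one end and an oxygen at the other.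

Now the alkene, `CC(C)(C)C(=O)[CH:2]=[CH2:6]`. Its two carbons are different, so keep them apart in these notes: C6 is a terminal methylene with two hydrogens, while C2 has one hydrogen and the carbonyl carbon of a ketone. That carbonyl carbon bears a tert-butyl group on its other side. No bond of the ketone group or the tert-butyl group changes as drawn, and the same goes for the methyl group on C5.

Note the pairing in the drawing: the carbon end of the sulfine, C5, joins C2, the alkene carbon with the ketone on it, and the oxygen end, O4, joins the methylene C6.

The product, `CC(C)(C)C(=O)[C@H:2]1[C@@H:5](C)[S:7][O:4][CH2:6]1`, has a new five-membered ring, running S7, O4, C6, C2, C5. C5 keeps its methyl group and C2 its ketone group, and both are stereocentres as drawn. S7 and O4 carry no formal charge now, and S7-O4 is drawn as a single bond on each side of the arrow.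

Gas phase, electronic energies, barriers from the separated molecules; the geometries come from B3LYP-D3(BJ)/def2-SVP. From B3LYP/def2-SVP to B3LYP-D3(BJ)/def2-SVP this step's barrier goes from 13.6 kcal/mol to 3.7 kcal/mol: by -9.9 kcal/mol. In its class, 423 steps computed alike, the same change comes to -10.3 kcal/mol in the median and to between -12.4 kcal/mol and -8.1 kcal/mol in eight of ten: this step lies inside that span. In eight of ten or more of these steps the class's median, added to the barrier at B3LYP/def2-SVP, gave the barrier at B3LYP-D3(BJ)/def2-SVP to within 2.2 kcal/mol: on a next step of the class computed alike allow for that much. This step's own sum, 3.3 kcal/mol, misses its barrier at B3LYP-D3(BJ)/def2-SVP by 0.4 kcal/mol: within the allowance. Oxidised sulfur needs a larger basis than def2-SVP. B3LYP-D3(BJ)/def2-SVP puts this step's barrier too low: on the same geometries ωB97M-V/def2-TZVP gives 15.1 kcal/mol.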